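`CC(C)C/[C:6](C)=[S+:8]/[O-:7].N#C[C:1]#[C:5]C#N>>CC(C)C[C@:6]1(C)[S:8][O:7][C:5](C#N)=[C:1]1C#N`

`C/[C:6](c1c(F)c(F)c(F)c(F)c1F)=[S+:8]\[O-:7].N#C[C:1]#[C:5]C#N>>C[C@@:6]1(c2c(F)c(F)c(F)c(F)c2F)[S:8][O:7][C:5](C#N)=[C:1]1C#N`

Read from left to right, both reactions drawn here are of one class: each is a 1,3-dipolar cycloaddition of a sulfine (a thiocarbonyl oxide) to an alkyne.

Both reactions use the same alkyne, dicyanoacetylene: a four-carbon chain with a cyano group at each end and the triple bond C1-C5 in the middle. The other partner has the same working part in both: a carbon, C6, double-bonded to sulfur, S8, and the sulfur carries an oxygen, O7. As drawn, S8 has a formal plus charge and O7 a formal minus charge. C6 carries a methyl group in both members.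

The bond changes are also shared. Two new bonds form, C6-C1 and O7-C5, and these join the two ends of the sulfine to the two alkyne carbons. No bond is drawn as breaking. C6-S8 drops to a single bond, and C1-C5 goes from triple to double.

One group differs, and it sits directly on C6, an atom that takes part in a new bond. In the isobutyl member, C6 bears an isobutyl group, joined through its methylene carbon. In the pentafluorophenyl member, C6 bears a benzene ring, joined through a ring carbon, with fluorine on the five remaining ring carbons.

Each product has a five-membered ring running through C6, S8, O7, C5 and C1, with a cyano group on C5 and another on C1, and it carries no formal charges. C6 is now a stereocentre holding the methyl group, the varied group, S8 and C1, and each product is drawn as a single enantiomer.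

The geometries come from B3LYP-D3(BJ)/def2-SVP for both levels; the kind of energy and the medium stay the same throughout: electronic energy, in the gas phase; at 1.0 kcal/mol or less a gap counts as too close to call; both members' barriers are counted from the separated molecules.

At M06-2X/def2-TZVP the barrier is 17.4 kcal/mol for the isobutyl member and 19.1 kcal/mol for the pentafluorophenyl member: the two lie 1.7 kcal/mol apart, and the isobutyl member has the lower barrier.

At ωB97M-V/def2-TZVP the calculation gives 16.8 kcal/mol for the isobutyl member and 18.1 kcal/mol for the pentafluorophenyl member; the isobutyl member's is the lower by 1.3 kcal/mol.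

Going from M06-2X/def2-TZVP to ωB97M-V/def2-TZVP, the barrier of the isobutyl member moves by -0.6 kcal/mol, that of the pentafluorophenyl member by -1.0 kcal/mol; with its sign, as the pentafluorophenyl member's barrier less the isobutyl member's, the gap reads +1.7 kcal/mol and then +1.3 kcal/mol: a move of 0.4 kcal/mol.

Taking the counted pairs of the class together, 585 pairs of 474 reactions, 0.6 kcal/mol is the median size of a barrier's move and 0.2 kcal/mol that of a gap's; eight of ten gaps move by 0.5 kcal/mol or less; counted over the 272 pairs whose gap is called at M06-2X/def2-TZVP: the same order at ωB97M-V/def2-TZVP in 263, the other order in none, too close to call in 9; this pair is one of those counted.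

With a further pair of the class in view, the gap at ωB97M-V/def2-TZVP is estimated as the gap at M06-2X/def2-TZVP, plus or minus 0.5 kcal/mol in eight cases of ten; the barriers themselves move at least twice as far: 0.6 kcal/mol in the median against 0.2 kcal/mol; these numbers leave aside how near either level comes to the truth.

Here the gap moves by 0.4 kcal/mol, which is within the allowance of 0.5 kcal/mol; the pair's order holds: the isobutyl member has the lower barrier at M06-2X/def2-TZVP and at ωB97M-V/def2-TZVP.

How often such an estimate holds was counted on some computed cases of the class; for further cases it may hold less often.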